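A: In `CC(C)C[C:5](=[O:6])/[CH:2]=[CH:8]\[O:3][SiH:1](C)C>>CC(C)C/[C:5]([O:6][SiH:1](C)C)=[CH:2]/[CH:8]=[O:3]` the bond to make is O6-Si1 and the bond to break is O3-Si1.

B: So the silicon leaves one oxygen for another. What joins the two oxygens?

A: A chain of three carbons. O3 sits on C8, O6 sits on C5, and C2 stands between them. In the reactant C5 is a ketone carbon that bears the isobutyl group, and C8 is a doubly bonded carbon that bears the silylated oxygen.

B: Does the silyl group itself change?

A: Si1 keeps its hydrogen and its two methyl groups on both sides of the arrow. Its oxygen partner is the one difference.

B: How do the two oxygens stand in the drawn reactant?

A: C5 and O3 are drawn cis across the C2-C8 double bond, so the ketone group and the silylated oxygen lie on one side of that bond.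

B: Moving the silicon alone leaves the valences wrong. What happens along the chain?

A: C5-C2 rises to a double bond, and C8-O3 rises to a double bond. In the same step O6-C5 drops to a single bond, and C2-C8 drops to a single bond. The ketone at C5 has gone, and the product is an aldehyde at C8.

B: And C5 in the product?

A: It bears the isobutyl group and O6, which now carries the silyl group. O6 and C8 are drawn cis across the C5-C2 double bond.

B: Count the bonds by kind on each side.

A: Each side has one carbon-oxygen double bond, one carbon-carbon double bond and one silicon-oxygen bond.

B: How high is the pass between these two structures?

A: No structure was relaxed in a solvent: each number there rests on single points at the gas-phase geometries and is set against the gas phase; energies are electronic, at B3LYP-D3(BJ)/def2-SVP, the barrier counted from the minimum at the reactant end of the path; 0.5 kcal/mol or less counts as about the same. The calculation gives the step a barrier of 7.6 kcal/mol in the gas phase.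

B: In the conductor-like model acetonitrile lowers the barrier by 0.8 kcal/mol and toluene lowers it by 0.5 kcal/mol: the second counts as about the same as in the gas phase.

A: In SMD acetonitrile lowers the barrier by 1.1 kcal/mol and toluene lowers it by 0.5 kcal/mol: the second counts as about the same as in the gas phase.

B: The conductor-like model and SMD lie within 0.5 kcal/mol of each other in the barrier, for each solvent.

A: By charge is meant the IAO charge.

B: The labelled atoms are silicon Si1, the oxygens O3 and O6 and the chain carbons C2, C5 and C8, and the bonds that change at them are O6-Si1, which forms, O3-Si1, which breaks, C5-C2 and C8-O3, which rise to double bonds, and O6-C5 and C2-C8, which drop to single bonds.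

A: Signs aside, the labelled atoms bear about as much charge at the transition state as at the reactant end of the path. Of every 100 steps computed alike whose labelled atoms bear about as much charge, signs aside, at the transition state, acetonitrile in the conductor-like model lowers the barrier in 46, leaves it about the same in 36 and raises it in 18: this step is one of the 46 with the lower barrier; in SMD acetonitrile lowers this step's barrier.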